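`COC(=O)OC[C@:5]1([F:1])[N:2]=[N:3]1>>COC(=O)OC[C:5][F:1].[N:2]#[N:3]`

`N#CC[C@:5]1([F:1])[N:2]=[N:3]1>>N#CC[C:5][F:1].[N:2]#[N:3]`

As drawn, from left to right, either reaction is a loss of dinitrogen from a diazirine to a carbene.

The single change between the two structures is the group on the methylene carbon: a methoxycarbonyloxy group in the methoxycarbonyloxy member, a cyano group in the cyano member. Each reactant holds a three-membered ring of one carbon and two nitrogen atoms, with a double bond between the nitrogens. In the ring, the carbon is C5 and the nitrogens are N2 and N3. Outside the ring, C5 carries the fluorine F1 and the methylene carbon. In both reactions two bonds break, C5-N2 and C5-N3, and no bond forms between atoms that were apart. N2 and N3 leave as dinitrogen, drawn with a triple bond between them. The changed group stands on no atom of the ring: it is attached to the methylene carbon, the neighbour of C5, and is thus one atom removed from the carbon that has its bonds broken. The methoxycarbonyloxy group is attached there through an oxygen atom, the cyano group through its carbon. Each reaction gives dinitrogen and a carbene, with C5 as the carbene centre, bonded to F1 and to the methylene carbon.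

A gap is called only where it is larger than 1.0 kcal/mol; electronic energy and the gas phase hold for every barrier here; for either member a barrier is the height above the reactant at its lowest located minimum; the geometries come from B3LYP-D3(BJ)/def2-SVP for both levels. The barriers at B3LYP-D3(BJ)/def2-SVP are 33.9 kcal/mol for the methoxycarbonyloxy member and 36.3 kcal/mol for the cyano member: the methoxycarbonyloxy member has the lower one, by 2.4 kcal/mol. At B3LYP-D3(BJ)/def2-TZVP one finds a barrier of 29.7 kcal/mol for the methoxycarbonyloxy member and of 32.0 kcal/mol for the cyano member: the methoxycarbonyloxy member has the lower one, by 2.3 kcal/mol. The methoxycarbonyloxy member's barrier moves by -4.2 kcal/mol from B3LYP-D3(BJ)/def2-SVP to B3LYP-D3(BJ)/def2-TZVP, the cyano member's by -4.3 kcal/mol; the gap between the two, counted as the cyano member's barrier less the methoxycarbonyloxy member's, changes from +2.4 kcal/mol to +2.3 kcal/mol, by 0.1 kcal/mol. Taking the counted pairs of the class together, 102 pairs of 78 reactions, 4.3 kcal/mol is the median size of a barrier's move and 0.3 kcal/mol that of a gap's; eight of ten gaps move by 0.7 kcal/mol or less; 60 of the pairs have a gap that is called at B3LYP-D3(BJ)/def2-SVP: at B3LYP-D3(BJ)/def2-TZVP the order is kept in 58 of these, turned round in none and too close to call in 2; this pair is one of those counted. With a further pair of the class in view, the gap at B3LYP-D3(BJ)/def2-TZVP is usually found within 0.7 kcal/mol of the gap at B3LYP-D3(BJ)/def2-SVP; the barriers themselves move at least twice as far: 4.3 kcal/mol in the median against 0.3 kcal/mol; these numbers leave aside how near either level comes to the truth. This pair's gap moves by 0.1 kcal/mol, within the 0.7 kcal/mol that eight of ten keep; the pair's order holds: the methoxycarbonyloxy member has the lower barrier at B3LYP-D3(BJ)/def2-SVP and at B3LYP-D3(BJ)/def2-TZVP.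

How often such an estimate holds was counted on some computed cases of the class; for further cases it may hold less often.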